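Which bonds have to be made and broken in `C[S@@:6]([CH2:4][C:5](F)=[CH2:2])=[O:3]>>C[S:6][O:3][CH2:2][C:5](F)=[CH2:4]`, and what does the calculation say of this step?

C2-O3 has to be made and C4-S6 has to be broken. As drawn, from left to right, this step is a [2,3]-sigmatropic rearrangement of an allylic sulfoxide or selenoxide (the Mislow-Evans type). On the left stands the sulfoxide `[CH2:2]=[C:5](F)[CH2:4][S@:6](C)=[O:3]`: S6 carries a methyl group, a double bond to O3 and the methylene carbon C4, and C4 is joined to C5, which bears the fluorine and a double bond to the methylene end C2. On the right stands the sulfenate ester `[CH2:4]=[C:5](F)[CH2:2][O:3][S:6]C`, in which the methyl-bearing S6 has O3 as its other partner, and the fluorine-bearing C5 stands between the oxygen-bound C2 and the methylene end C4. C5-C4 rises to a double bond, C2-C5 drops to a single bond and S6-O3 drops to a single bond. The reacting atoms form a ring of five atoms at the transition state. S6 is drawn as a stereocentre in the sulfoxide and as none in the ester.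

Reaction energies are differences between the reactant and the product, each at its lowest located minimum; the comparison is of electronic energies in the gas phase; only the level of the energy changes: the geometries are those of B3LYP-D3(BJ)/def2-SVP. For this step the calculation gives a reaction energy of -0.4 kcal/mol at M06-2X/def2-TZVP and of 1.5 kcal/mol at ωB97M-V/def2-TZVP; the shift is +1.9 kcal/mol; the reaction energy's sign turns between the two levels. For this class (139 counted steps), the median shift is +1.4 kcal/mol, with eight of ten between 0.0 kcal/mol and +2.2 kcal/mol; among those counted, this step lies inside that span. As to a further step of the class, the class's rule gives its reaction energy at ωB97M-V/def2-TZVP as the one at M06-2X/def2-TZVP plus 1.4 kcal/mol, with a margin of 1.4 kcal/mol, as far as that span reaches from the median; the margin is on the shift between the two levels alone, not on how accurate either level is. This step by the rule: -0.4 kcal/mol plus 1.4 kcal/mol comes to 1.0 kcal/mol; the calculation at ωB97M-V/def2-TZVP has 1.5 kcal/mol, a gap of 0.5 kcal/mol, inside the margin.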